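`COC(OC)[C@H:2]([CH:1]=[CH2:8])[N+:9](C)(C)[O-:4]>>COC(OC)/[CH:2]=[CH:1]\[CH2:8][O:4][N:9](C)C`

`COC[C@@H:2]([CH:1]=[CH2:8])[N+:9](C)(C)[O-:4]>>COC/[CH:2]=[CH:1]\[CH2:8][O:4][N:9](C)C`

One class holds both reactions shown: taken from left to right as drawn, either one is a [2,3]-Meisenheimer rearrangement of an allylic amine oxide.

The dimethoxymethyl member and the methoxymethyl member share one core: C2 carries N9, C1 is bonded to C2, and C8, bonded to C1, is the terminal methylene carbon of the vinyl group. In both, N9 bears two methyl groups and O4, with a formal plus charge on N9 and a formal minus charge on O4. That is each left-hand side, one molecule with C2 as a stereocentre. Each right-hand side is also one molecule, an open chain with both formal charges gone: O4 now links C8 to N9, a neutral dimethylamino nitrogen. New on the right is C8-O4. C2-N9 is gone. C1-C2 rises to a double bond, and C8-C1 drops to a single bond.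

The one change between the members is the group on C2. The dimethoxymethyl member has a carbon there with a hydrogen and two methoxy groups; the methoxymethyl member has a methylene carbon with one methoxy group. On the left-hand side this group sits directly on C2, an atom whose bonds change, next to N9 and C1. On the right-hand side it sits on C2 again, now an alkene carbon.

Two reaction energies within 1.0 kcal/mol of each other are too close to call; otherwise the more negative one is named as the lower; the reaction energies compared are electronic ones, from the single level B3LYP-D3(BJ)/def2-SVP; for both members the reaction energy is taken between the reactant and the product, each at its lowest located minimum, right-hand side less left-hand side; structures are not part of the comparison: reactants and products are the gas-phase ones in both media.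

The dimethoxymethyl member's reaction energy in the gas phase amounts to -16.1 kcal/mol, the methoxymethyl member's to -13.0 kcal/mol; the two differ by 3.1 kcal/mol, with the dimethoxymethyl member the lower.

In a conductor-like polarizable continuum model of acetonitrile the reaction energy of the dimethoxymethyl member is -9.5 kcal/mol and that of the methoxymethyl member -7.0 kcal/mol; the difference comes to 2.5 kcal/mol, and the lower value belongs to the dimethoxymethyl member.

The difference, the methoxymethyl member's reaction energy less the dimethoxymethyl member's, is itself a reaction energy: that of a formal exchange, the methoxymethyl member's reaction run forwards and the dimethoxymethyl member's run backwards.

Between the gas phase and the conductor-like model of acetonitrile the shifts in reaction energy are +6.6 kcal/mol for the dimethoxymethyl member, +6.0 kcal/mol for the methoxymethyl member: the difference goes from +3.1 kcal/mol to +2.5 kcal/mol, a change of 0.6 kcal/mol.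

For 128 counted pairs from 81 reactions of the class, one reaction energy shifts by 6.6 kcal/mol and a pair's difference by 0.8 kcal/mol (median sizes); in eight pairs out of ten the difference changes by 1.3 kcal/mol at most; ranking is possible in the gas phase for 81 pairs: in the conductor-like model of acetonitrile the ranking comes out the same in 72, opposite in none, too close to call in 9; the pairs counted for the class include this pair.

In the case of one more pair from this class, the difference in the conductor-like model of acetonitrile can be put equal to the one in the gas phase, a rule that is off by 1.3 kcal/mol or less eight times out of ten; in 72 of the 81 ranked pairs the lower member stays the same; a difference changes by 0.8 kcal/mol in the median, a reaction energy on its own shifts by 6.6 kcal/mol: at least twice as much; the 1.3 kcal/mol reflects how the differences scatter, not how accurate the continuum model is.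

For this pair the rule is off by 0.6 kcal/mol, a miss within the 1.3 kcal/mol that covers eight pairs in ten; the dimethoxymethyl member stays the lower member, in the gas phase and in the conductor-like model of acetonitrile.

How often such an estimate holds was counted on some computed cases of the class; for further cases it may hold less often.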